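Let us start with what the forecaster could see, and what not. It had the two drawn molecules, the product, the bonds that change, the method and the medium. It had no energy, no length and no charge from the calculation. We put the same structures on the board: partner A is `CS[c:3]1[cH:6][cH:7][cH:5]o1`, which bears C3, C5, C6 and C7, and partner B is `[O:9]=[CH:1]C1CC1`, which bears C1 and O9. The whole change is `CS[c:3]1o[cH:5][cH:7][cH:6]1.C1CC1[CH:1]=[O:9]>>CS[C@@:3]12O[C@@H:5]([CH:7]=[CH:6]1)[O:9][C@H:1]2C1CC1`.

What can we read off the drawing? Partner A is a five-membered ring with one oxygen atom, and the methylthio group stands on C3. Partner B is an aldehyde whose carbon C1 bears a cyclopropyl ring. C3-C1 forms and C5-O9 forms. In the product the ring oxygen of partner A bridges C3 and C5, and the only carbon-carbon double bond left in the drawing lies between C6 and C7.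

Now the forecast. The forecaster reasoned that C1 is the electrophilic end of the aldehyde group and that O9 is its nucleophilic end. It expected the carbon-carbon contact to carry the reaction and the carbon-oxygen contact to trail it. The forecaster thought that the methylthio group pushes electrons into the ring and that its lone pairs would steady positive charge growing on partner A. From this it expected a tight C3-C1 distance at the saddle point and a clearly wider C5-O9 distance. On the energy, the forecaster argued that an aldehyde without a Lewis acid should be a reluctant partner. It reasoned further that the five-membered ring would give up stabilisation on addition, so that the product should gain little. The forecaster concluded that the climb would cost a good deal and that the transition state would be central.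

We turn to the geometry that the calculation finds. The reacting atoms form a ring of six atoms at the saddle point, in the endo arrangement, and the path has a single stage. In the optimised saddle point we find C3-C1 measuring 1.93 Å at the transition state. On that carbon-carbon contact, the forecast of 2.05 Å for C3-C1 came out 0.12 Å too long, which counts as a hit. Next to it stands C5-O9 measuring 1.92 Å. The forecast of 2.38 Å for C5-O9 came out 0.46 Å too long.

How far have the two new bonds come? A word on definitions before we go on: bond orders are Wiberg bond orders in the IAO basis and charges are IAO charges, at B3LYP-D3(BJ)/def2-SVP. By that count C3-C1 has made 59% of its change in bond order at the transition state, and C5-O9 has made 46% of its change in bond order. For the pair, on average the two forming bonds stand at 52% of their change in bond order. As for where the saddle point sits on the path, the blind forecast that the transition state would be central holds: this is a central transition state.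

What moves between the two molecules? At this point partner A has given up 0.25 e of charge at the transition state. On the orbital side, the gap from the HOMO of partner B to the LUMO of partner A at B3LYP-D3(BJ)/def2-SVP, 6.7 eV, is larger than the gap from the HOMO of partner A to the LUMO of partner B at B3LYP-D3(BJ)/def2-SVP, 5.3 eV.

The energy comes at the end, and we fix the convention: unless something else is named, an energy here is an electronic energy at ωB97M-V/def2-TZVP on geometries from B3LYP-D3(BJ)/def2-SVP in the gas phase, and a barrier is counted from the separated molecules. Across the whole step the computation yields a reaction energy of 3.6 kcal/mol in electronic energy between the separate, relaxed molecules of the two sides at ωB97M-V/def2-TZVP//B3LYP-D3(BJ)/def2-SVP in the gas phase. For the climb we obtain a barrier in electronic energy above the separated molecules at ωB97M-V/def2-TZVP//B3LYP-D3(BJ)/def2-SVP in the gas phase that comes to 27.8 kcal/mol. Set against that height, the blind forecast of 26.0 kcal/mol for the barrier in electronic energy above the separated molecules at ωB97M-V/def2-TZVP//B3LYP-D3(BJ)/def2-SVP in the gas phase came out 1.8 kcal/mol too low, which counts as a hit.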